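`Cl[C:5]#[N+:8][O-:6].CC(=O)[C:4]1=[CH:2]CCCC1`

Chlorine sits on C5 of the nitrile oxide `Cl[C:5]#[N+:8][O-:6]`, and C5 is drawn with a triple bond to N8, which bears a formal positive charge and carries O6, which bears a formal negative charge. In `CC(=O)[C:4]1=[CH:2]CCCC1` the acetyl group sits on C4, one end of the ring double bond C4-C2, and the other end, C2, carries one hydrogen; both alkene carbons are joined to methylene groups of the six-membered ring. The product is drawn as `CC(=O)[C@:4]12CCCC[C@H:2]1[O:6][N:8]=[C:5]2Cl`. Reading across the arrow, C5 ends up on C4 and O6 ends up on C2, so the chlorine-bearing carbon meets the acetyl-bearing carbon, and the oxygen meets the carbon with the hydrogen. C5-C4 forms and O6-C2 forms in the same step, and no bond is drawn as breaking. C4-C2 drops to a single bond. C5-N8 is a double bond in the product, and the formal charges on N8 and O6 are gone. The product has a five-membered ring of O6, N8, C5, C4 and C2, fused to the six-membered ring at C4 and C2. C4 now carries four carbons: the acetyl carbon, C5, C2 and a ring methylene. C2 carries its hydrogen, O6, C4 and a ring methylene, and both are drawn as stereocentres. C5 still bears its chlorine, and the acetyl group stays intact on C4. At the saddle point the reacting atoms form a ring of five atoms, and the acetyl carbonyl group is s-trans to the reacting double bond C4-C2. How high is that saddle point?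

No structure was relaxed in a solvent: each number there rests on single points at the gas-phase geometries and is set against the gas phase; energies are electronic, at B3LYP-D3(BJ)/def2-SVP, the barrier counted from the complex of the two partners; 0.5 kcal/mol or less counts as about the same. For this addition the calculation finds a barrier of 11.2 kcal/mol in the gas phase. Acetonitrile raises the barrier by 0.5 kcal/mol in the conductor-like model and raises it by 0.1 kcal/mol in SMD: both count as about the same as in the gas phase. Toluene raises the barrier by 0.3 kcal/mol in the conductor-like model and raises it by 0.3 kcal/mol in SMD: both count as about the same as in the gas phase. Between the two solvents in the conductor-like model the barrier differs by 0.2 kcal/mol, which counts as about the same.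

The charges are IAO charges. The labelled atoms are C5, N8 and O6 of the nitrile oxide and the two alkene carbons C4 and C2; at them C5-C4 and O6-C2 form, C4-C2 drops to a single bond, and C5-N8, drawn triple in the reactant, is drawn double in the product. At the transition state the labelled atoms bear 0.24 e less charge, signs aside, than at the reactant end of the path. In every 100 steps computed alike whose labelled atoms bear over 0.10 e less charge, signs aside, at the transition state, acetonitrile in the conductor-like model lowers the barrier in 30, raises it in 35 and leaves it about the same in 35: this step belongs to the 35 with about the same barrier; in SMD acetonitrile leaves this step's barrier about the same.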